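`C/[CH:4]=[CH:8]/[CH-:3][N+:5](c1cccc(Cl)c1)=[CH2:2]`

A methylene end, C2, sits on the positively charged nitrogen N5, which also bears a phenyl ring with a chlorine substituent. On its other side N5 is bonded to the negatively charged carbon C3. C3 carries a short alkene chain: C8 is double-bonded to C4, and C4 bears a methyl group. The reaction as drawn is `C/[CH:4]=[CH:8]/[CH-:3][N+:5](c1cccc(Cl)c1)=[CH2:2]>>C[C@@H:4]1[CH2:2][N:5](c2cccc(Cl)c2)[CH:3]=[CH:8]1`. The bond C2-C4 forms. C3-C8 rises to a double bond, N5-C2 drops to a single bond, and C8-C4 drops to a single bond. The product is a five-membered ring holding one nitrogen, and the formal charges of the reactant are gone from it. The step drawn here, read from left to right, is a 1,5-electrocyclisation of a C-vinyl azomethine ylide.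

How high is the barrier to this ring closure? Which of the numbers that can be quoted for one saddle point does that word mean? How far do those numbers stand from each other, and from which starting point are they counted?

The level is ωB97M-V/def2-TZVP//B3LYP-D3(BJ)/def2-SVP in the gas phase, the energies are given in electronic energy and a barrier is counted from the reactant at its lowest located minimum, unless something else is named. On that convention the calculation places the saddle point at a barrier of 7.5 kcal/mol above the reactant at its lowest located minimum, in electronic energy at ωB97M-V/def2-TZVP//B3LYP-D3(BJ)/def2-SVP in the gas phase. The next kind of energy brings in the zero-point term, with a barrier of 7.7 kcal/mol above the reactant at its lowest located minimum, in electronic energy with zero-point energy at ωB97M-V/def2-TZVP//B3LYP-D3(BJ)/def2-SVP in the gas phase. Enthalpy comes next, with a barrier of 7.1 kcal/mol above the reactant at its lowest located minimum, in enthalpy at ωB97M-V/def2-TZVP//B3LYP-D3(BJ)/def2-SVP in the gas phase. Free energy then stands at a barrier of 8.6 kcal/mol above the reactant at its lowest located minimum, in free energy (harmonic, 1 atm) at ωB97M-V/def2-TZVP//B3LYP-D3(BJ)/def2-SVP in the gas phase. For comparison, going from electronic energy to free energy (harmonic, 1 atm) at B3LYP-D3(BJ)/def2-SVP in the gas phase raises the barrier, counted from the reactant at its lowest located minimum, by 1.1 kcal/mol.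

The treatment of low modes after Grimme gives each vibration an entropy between that of a harmonic oscillator and that of a free rotor, closer to the rotor the softer the vibration, while zero-point energy and enthalpy stay harmonic. This treatment yields a barrier of 8.4 kcal/mol above the reactant at its lowest located minimum, in free energy (low modes after Grimme, 1 atm) at ωB97M-V/def2-TZVP//B3LYP-D3(BJ)/def2-SVP in the gas phase. For the same treatment, going from electronic energy to free energy (low modes after Grimme, 1 atm) at B3LYP-D3(BJ)/def2-SVP in the gas phase moves the barrier, counted from the reactant at its lowest located minimum, by 0.9 kcal/mol: the two values count as about the same.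

The standard state remains. With the low modes after Grimme, the new standard state gives a barrier of 8.4 kcal/mol above the reactant at its lowest located minimum, in free energy (low modes after Grimme, 1 M) at ωB97M-V/def2-TZVP//B3LYP-D3(BJ)/def2-SVP in the gas phase. The harmonic treatment stands at a barrier of 8.6 kcal/mol above the reactant at its lowest located minimum, in free energy (harmonic, 1 M) at ωB97M-V/def2-TZVP//B3LYP-D3(BJ)/def2-SVP in the gas phase.

So far every barrier has shared the zero named at the outset. The path has a starting point of its own, and from it the climb comes out as a barrier of 7.8 kcal/mol above the minimum at the reactant end of the path, in electronic energy at ωB97M-V/def2-TZVP//B3LYP-D3(BJ)/def2-SVP in the gas phase.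

Where does the step lead? The ring closure has a reaction energy of -49.5 kcal/mol between the minima at the two ends of the path, in electronic energy at ωB97M-V/def2-TZVP//B3LYP-D3(BJ)/def2-SVP in the gas phase. The calculation finds a reaction energy of -43.3 kcal/mol between the minima at the two ends of the path, in electronic energy at B3LYP-D3(BJ)/def2-SVP in the gas phase.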